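The bonds to make and break can be read straight off `CCC=[C:2]=[O:9].C[C:8](Cl)=[C:7]=O>>CC/C=[C:2]1/[O:9][C:7](=O)[C@:8]1(C)Cl`. C8-C2 forms and C7-O9 forms. C8-C7 drops to a single bond, and C2-O9 drops to a single bond. No atom leaves: every atom of the two starting molecules ends up in the one product.

Take the partners in turn. `CCC=[C:2]=[O:9]` is ethylketene: C2 carries two double bonds, one to O9 and one to the carbon that bears the ethyl group. `C[C:8](Cl)=[C:7]=O` is a ketene as well: C7 carries two double bonds, one to C8 and one to an oxygen with no label, and C8 bears a methyl group and a chlorine. Each molecule offers a pair of doubly bonded atoms, but the pairs differ in kind: carbon and oxygen in C2 and O9, two carbons in C7 and C8.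

The other two double bonds stay put. C2 keeps its double bond to the carbon bearing the ethyl group, and C7 keeps its double bond to the unlabelled oxygen. The product `CC/C=[C:2]1/[O:9][C:7](=O)[C@:8]1(C)Cl` has a ring of four atoms: C2 is joined to O9, O9 to C7, C7 to C8 and C8 back to C2. Both of those kept double bonds stand outside the ring. O9 stands between C2 and C7, and C7 holds the carbonyl oxygen, so the ring is a lactone. C8 ends with four different neighbours, methyl, chlorine, C2 and C7, and it is drawn as a stereocentre.

Count the bonds at each atom and the change is plain: C2 and C7 each go from two double bonds to one double and two single bonds, C8 from one double and two single bonds to four single bonds, and O9 from one double bond to two single bonds. How high is the climb to this product?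

No structure was relaxed in a solvent: each number there rests on single points at the gas-phase geometries and is set against the gas phase; energies are electronic, at B3LYP-D3(BJ)/def2-SVP, the barrier counted from the complex of the two partners; 0.5 kcal/mol or less counts as about the same. For this ring closure the calculation gives a barrier of 25.1 kcal/mol in the gas phase. For acetonitrile, the conductor-like model lowers the barrier by 1.2 kcal/mol; SMD lowers it by 1.1 kcal/mol. For toluene, the conductor-like model lowers the barrier by 0.7 kcal/mol; SMD lowers it by 0.6 kcal/mol. In the conductor-like model the barrier comes out about the same in acetonitrile and in toluene: 0.5 kcal/mol apart. By charge is meant the IAO charge. The labelled atoms are C2 and O9, the carbonyl carbon and oxygen of ethylketene, and C7 and C8, the carbonyl carbon of the other ketene and the carbon bearing its methyl group and chlorine; at them C8-C2 and C7-O9 form, while C8-C7 and C2-O9 each drop to a single bond. Signs aside, the labelled atoms bear about as much charge at the transition state as at the reactant end of the path. Take 100 steps computed alike whose labelled atoms bear about as much charge, signs aside, at the transition state: acetonitrile in the conductor-like model lowers the barrier in 54 of them, leaves it about the same in 33 and raises it in 13; this step is among the 54 with the lower barrier; in SMD acetonitrile lowers this step's barrier.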